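`FC(F)(F)[C:8]#[N+:5][O-:4].COC[C:1]#[N:6]>>COC[c:1]1[o:4][n:5][c:8](C(F)(F)F)[n:6]1`

`C=C[C:8]#[N+:5][O-:4].COC[C:1]#[N:6]>>C=C[c:8]1[n:5][o:4][c:1](COC)[n:6]1`

The pair shown is made of two reactions of a single class: from left to right as drawn, a 1,3-dipolar cycloaddition of a nitrile oxide to a cyano group each time.

The cyano partner is the same in both: a nitrile whose carbon C1 carries a methoxymethyl group, with N6 at the other end of the triple bond. On the left-hand side of the trifluoromethyl member and of the vinyl member it stands beside a nitrile oxide, a chain of C8, N5 and O4 with a plus charge on N5, a minus charge on O4, and a triple bond between C8 and N5. The right-hand side of each is one molecule, an oxadiazole: a five-membered ring running O4, N5, C8, N6, C1 and back to O4, with no formal charges. Two bonds are new on that side: C8-N6 forms between the nitrile oxide carbon and the cyano nitrogen, and O4-C1 forms between the nitrile oxide oxygen and the cyano carbon. No bond is broken as drawn. C8-N5 and N6-C1, both drawn triple on the left-hand side, stand as ring bonds on the right-hand side. The one group changed is the one on C8: trifluoromethyl in the trifluoromethyl member, vinyl in the vinyl member. On both sides of each reaction that group sits directly on C8, an atom whose bonds change.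

Both reaction energies are defined alike: the difference between the separate, relaxed molecules of the two sides, with the left-hand side subtracted; only the medium changes; the reaction energies stay electronic and at B3LYP-D3(BJ)/def2-SVP; which member has the lower, that is the more negative, reaction energy is said only for differences above 1.0 kcal/mol; the four numbers rest on the structures optimised in the gas phase.

In the gas phase the reaction energy of the trifluoromethyl member is -58.3 kcal/mol and that of the vinyl member -55.6 kcal/mol: the trifluoromethyl member is lower in reaction energy by 2.7 kcal/mol.

Taken in a conductor-like polarizable continuum model of toluene, the reaction energy is -56.8 kcal/mol in the trifluoromethyl member's case and -53.4 kcal/mol in the vinyl member's: a difference of 3.4 kcal/mol, and the trifluoromethyl member lies lower.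

The difference, the vinyl member's reaction energy less the trifluoromethyl member's, is itself a reaction energy: that of a formal exchange, the vinyl member's reaction run forwards and the trifluoromethyl member's run backwards.

The step from the gas phase to the conductor-like model of toluene changes the reaction energy of the trifluoromethyl member by +1.5 kcal/mol and that of the vinyl member by +2.2 kcal/mol; with its sign, the difference is +2.7 kcal/mol before and +3.4 kcal/mol after the change, 0.7 kcal/mol apart.

The count for this class covers 60 pairs built from 45 reactions: the median sizes are 1.9 kcal/mol for the shift of a reaction energy and 0.4 kcal/mol for the change of a difference; in eight pairs out of ten the change stays at 0.6 kcal/mol or less; a lower member can be named in the gas phase in 39 pairs: in the conductor-like model of toluene the same member is lower in 37, the other in none, and the call is too close in 2; this pair is part of that count.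

Given a further pair from this class, estimate the difference in the conductor-like model of toluene by the one in the gas phase; eight times out of ten the two lie within 0.6 kcal/mol; the lower member stays the lower in 37 of 39 pairs that can be ranked; one reaction energy alone shifts by 1.9 kcal/mol in the median, at least double the 0.4 kcal/mol of a difference; agreement between the two settings is counted; the accuracy of the continuum model is a separate matter.

This pair: a change of 0.7 kcal/mol in the difference, outside the 0.6 kcal/mol that covers eight pairs in ten; and the trifluoromethyl member keeps the lower reaction energy from the gas phase to the conductor-like model of toluene.

How often such an estimate holds was counted on some computed cases of the class; for further cases it may hold less often.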